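The question is what happens along the path of `O=[C:2]=[C:4](F)F.CC[C:3]#[C:1]C1OCCO1>>CC[C:3]1=[C:1](C2OCCO2)[C:2](=O)[C:4]1(F)F`, from the reactant end to the product end.

Two new bonds have to be made, C4-C3 and C2-C1. As drawn, no bond has to be broken outright. In the ketene partner, C2 is the carbon that bears the oxygen and C4 is the carbon that bears the two fluorine atoms; C4-C2 is a double bond that drops to a single bond. In the alkyne partner, C3 carries the ethyl group and C1 carries the ring with two oxygen atoms; C1-C3 is drawn as a triple bond there and as a double bond in the product. The drawn product `CC[C:3]1=[C:1](C2OCCO2)[C:2](=O)[C:4]1(F)F` contains a four-membered ring. Going round that ring, C3 is joined to C1, C1 to C2, C2 to C4 and C4 back to C3. The carbonyl oxygen stays on C2, the fluorine atoms stay on C4, the ethyl group stays on C3 and the oxygen-bearing ring stays on C1. So each alkyne carbon is bonded to one ketene carbon: C1 to C2, and C3 to C4. As drawn, from left to right, this step is a [2+2] cycloaddition of a ketene with an alkyne to a cyclobutenone.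

The setting, unless another is named: electronic energy, B3LYP-D3(BJ)/def2-SVP, the gas phase, with a barrier measured from the complex of the two partners. The bond orders are of Wiberg's kind, in the IAO basis.

Where does the transition state lie on this path? The transition state comes at 14% of the stretch of the path in which the bonds change. The bonds to look at are C4-C3 and C2-C1: once 14% of the stretch of the path in which the bonds change lies behind, the electronic energy at B3LYP-D3(BJ)/def2-SVP in the gas phase has come to 7.2 kcal/mol above the complex of the two partners; C4-C3 measures 2.83 Å (bond order 0.06), C2-C1 measures 1.99 Å (0.32). Which of the two new bonds has come further at the transition state? At the transition state, C4-C3 is less advanced than C2-C1. How far have the two forming bonds come in bond order there? The two forming bonds have made 19% of their change in bond order at the transition state, on average: by that measure (under 40% early, over 60% late) it is early; where it lies on the way, in per cent of the stretch, is another measure.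

How high is the barrier? The step has a 7.2 kcal/mol barrier above the complex of the two partners, in electronic energy at B3LYP-D3(BJ)/def2-SVP in the gas phase. Beside it stands an 8.5 kcal/mol barrier above the complex of the two partners, in electronic energy at ωB97M-V/def2-TZVP//B3LYP-D3(BJ)/def2-SVP in the gas phase.

Do C4-C3 and C2-C1 change together or one after the other? Along the path C2-C1 changes before C4-C3. C2-C1 has made half of its change by 20% of the stretch of the path in which the bonds change, and C4-C3 has made half of its change by 69% of that stretch. The path runs in two stages through a single transition state, with no minimum between them.

The same two bonds, C4-C3 and C2-C1, come up for a second look: once 99% of the stretch of the path in which the bonds change lies behind, the electronic energy at B3LYP-D3(BJ)/def2-SVP in the gas phase has come to 32.5 kcal/mol below the complex of the two partners; C4-C3 measures 1.65 Å (bond order 0.89), C2-C1 measures 1.48 Å (0.98). At 99% of that stretch the path is not yet at its end: the energy there lies 34.9 kcal/mol above the minimum at the product end of the path. The step comes with a -67.4 kcal/mol reaction energy between the minima at the two ends of the path, in electronic energy at B3LYP-D3(BJ)/def2-SVP in the gas phase.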